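A: The bonds to read off `c1c(cc(-c2n[c:9]([O-:1])c(nn2)C(=O)OCC)cc1)C(F)(F)F.[CH3:3][Cl:6]>>C(OC(=O)c1[c:9]([O:1][CH3:3])nc(nn1)-c1cccc(c1)C(F)(F)F)C.[Cl-:6]` are these: O1-C3 forms and C3-Cl6 breaks.

B: Where does the charge stand on each side?

A: In the reactants the negative charge is drawn on O1, which sits on C9; in the products it is drawn on Cl6. C3 is the methyl carbon. The ring has six atoms, three of them nitrogen. The ester group stands on the ring atom next to C9.

A: What happens here is a displacement of halide from an alkyl halide by an aryloxide.

B: How high is the barrier of this step? Is that one number, or does it change with the kind of energy and with the zero of the count?

A: For the height, counting starts at the separate molecules, in gas-phase electronic energy, where nothing else is named. The origin of both geometries and energies is OrbMol v2 (a neural network potential). This step has a 12.2 kcal/mol barrier in electronic energy above the separate molecules. One initial conformer underlies the barrier.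

B: And with another kind of energy? How do the soft vibrations enter the free energy here?

A: In the treatment of low modes after Grimme, each vibration's entropy lies between that of a harmonic oscillator and that of a free rotor, the softer vibration lying nearer the rotor, while zero-point energy and enthalpy stay harmonic. The step then has a 23.3 kcal/mol barrier in free energy (Grimme's treatment of low modes, 1 atm and 298 K) above the separated molecules. Free energy instead of electronic energy raises the barrier from the separate molecules by 11.1 kcal/mol.

B: Now the zero. Can the barrier be counted from the two partners lying together?

A: It can, and the step then has a 20.8 kcal/mol barrier in electronic energy above the partners' complex. From the two partners' complex the electronic barrier is 8.6 kcal/mol higher than from the separated molecules. In free energy, the saddle point carries a 21.8 kcal/mol barrier in free energy above the two partners' complex. The potential approximates ωB97M-V in def2-TZVPD.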